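Notes on `c1cc(ccc1)C(N(c1[c:4]c(-c2n3CCSc3nc2-c2ccc(cc2)F)ccn1)C[CH:2]=[CH2:7])=O>>c1cc(ccc1)C(N1c2[c:4]([CH2:7][CH:2]C1)c(-c1c(-c3ccc(cc3)F)nc3n1CCS3)ccn2)=O`: C7-C4 has to form, and C7-C2 drops to a single bond. No bond breaks as drawn.

As drawn, the step is an attack of an aryl radical on an allyl group that makes a six-membered ring.

Reading the reactant: C4 sits in the pyridine ring and carries the unpaired electron. One ring neighbour of C4 bears the amide nitrogen. The other ring neighbour bears the fused sulfur-containing bicycle, which in turn carries a fluorophenyl group. The amide nitrogen also holds the benzoyl group and a methylene joined to C2. C7 is the terminal carbon of the double bond. In the product, C7 is bonded to C4 and the unpaired electron sits on C2. The new ring runs through C4, C7, C2, that methylene, the nitrogen and the pyridine carbon next to C4.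

Open questions: how close are C7 and C4 at the saddle? How far has C7-C2 stretched there?

In the reactant, the computation shows C7-C2 of length 1.32 Å at the path's start. The optimised saddle point shows C7-C4 measuring 2.33 Å at the transition state and a C7-C2 distance of 1.34 Å at the saddle point. The product has a C7-C4 length of 1.51 Å at the end of the path and a C7-C2 distance of 1.49 Å at the end of the path.

Now the energies. For these notes, energies are gas-phase electronic energy, counted from the starting minimum. Energies and geometries are those of OrbMol v2, which is a neural network potential.

How high is the climb to the transition state? The computed step has a 3.4 kcal/mol barrier. The barrier rests on a single initial conformer.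

And how do the two sides compare in energy? The calculation arrives at a reaction energy that comes to -40.5 kcal/mol between the minima at either end. The potential mimics ωB97M-V with def2-TZVPD.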